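`Cl/[CH:1]=[CH:3]/[CH:4]=[CH2:2].C=CC(=O)[CH:6]=[CH2:8]`

Take C2-C8 and C1-C6: do you have to make them, and does anything have to break? You can read it off `Cl/[CH:1]=[CH:3]/[CH:4]=[CH2:2].C=CC(=O)[CH:6]=[CH2:8]>>C=CC(=O)[C@@H:6]1[C@H:1](Cl)[CH:3]=[CH:4][CH2:2][CH2:8]1`. The step drawn here, read from left to right, is a Diels-Alder reaction.

What do you have on the left? One molecule is a butadiene, the four-carbon chain C1, C3, C4, C2, with double bonds C1-C3 and C2-C4 and a chlorine on the end carbon C1. The other is divinyl ketone, a carbonyl group flanked by two vinyl groups, of which you need the one with the double bond C6-C8. And on the right? There is one molecule, a cyclohexene with two substituents. C2-C8 and C1-C6 are both new bonds, joining the ends of the butadiene to C8 and C6. No bond is lost outright: C1-C3, C2-C4 and C6-C8 each drop to a single bond, and C3-C4 rises to a double bond, the one double bond of the ring. What sits at the reacting atoms? C1 bears the chlorine and one hydrogen, C6 bears one hydrogen and the carbonyl group with its remaining vinyl group, and C2 and C8 are methylene groups. C1 and C6 are both stereocentres as drawn.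

Both levels are run on one set of geometries, from B3LYP-D3(BJ)/def2-SVP; reaction energies are differences between the separate, relaxed molecules of the two sides; the energies are electronic, in the gas phase. For this step the calculation gives a reaction energy of -37.1 kcal/mol at B3LYP/def2-SVP and of -46.6 kcal/mol at B3LYP-D3(BJ)/def2-SVP: the reaction energy shifts by -9.5 kcal/mol. In this class, with 4,069 steps counted, shifts run from -11.3 kcal/mol to -7.7 kcal/mol in eight cases of ten, with a median of -9.3 kcal/mol; among those counted, this step lies inside that span. On a further step of the class, the reaction energy at B3LYP-D3(BJ)/def2-SVP is estimated as the one at B3LYP/def2-SVP less 9.3 kcal/mol, usually to within 2.0 kcal/mol, that span's farthest reach from its median; that margin is on the change of level alone. Applied to this step, the rule turns -37.1 kcal/mol into -46.4 kcal/mol (less 9.3 kcal/mol); the value computed at B3LYP-D3(BJ)/def2-SVP is -46.6 kcal/mol; the difference, 0.2 kcal/mol, is inside the margin.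

How often such an estimate holds was counted on some computed cases of the class; for further cases it may hold less often.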